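The bonds that have to be made and broken stand in the drawing: `C[C:9](=[CH2:5])[CH-:4][N+:3]#[C:8]c1ccc(F)cc1>>C[C:9]1=[CH:4][N:3]=[C:8](c2ccc(F)cc2)[CH2:5]1`. C8-C5 forms, and the drawing marks no bond that breaks outright. C9-C5 drops to a single bond and C4-C9 rises to a double bond. C8-N3 is drawn triple on the left and double on the right. The product carries a five-membered ring. The step drawn here, read from left to right, is a 1,5-electrocyclisation of a C-vinyl nitrile ylide.

A sceptic has a plain question here: how high is the barrier of this step, and what exactly does that phrase mean? One saddle point can be quoted as several correct numbers, and each of them needs its kind of energy, its zero and its method stated. Those have to be fixed ahead of any number. What follows is electronic energy at ωB97M-V/def2-TZVP on geometries from B3LYP-D3(BJ)/def2-SVP in the gas phase wherever nothing else is named, with each barrier counted from the reactant at its lowest located minimum.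

The bare answer for this step is a barrier of 10.6 kcal/mol at ωB97M-V/def2-TZVP//B3LYP-D3(BJ)/def2-SVP in the gas phase, in electronic energy, above the reactant at its lowest located minimum. What becomes of that figure as each further term is brought in, one at a time? Zero-point energy is the next thing to ask about. With it, the step carries a barrier of 10.2 kcal/mol at ωB97M-V/def2-TZVP//B3LYP-D3(BJ)/def2-SVP in the gas phase, in electronic energy with zero-point energy, above the reactant at its lowest located minimum.

The next term needs a word of definition. The enthalpy of activation is the heat content of the saddle point minus that of the reactant, with the thermal motion of the nuclei counted in. Asked for that quantity, the calculation yields a barrier of 9.7 kcal/mol at ωB97M-V/def2-TZVP//B3LYP-D3(BJ)/def2-SVP in the gas phase, in enthalpy, above the reactant at its lowest located minimum.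

And the free energy in its harmonic form? The step then has a barrier of 11.0 kcal/mol at ωB97M-V/def2-TZVP//B3LYP-D3(BJ)/def2-SVP in the gas phase, in free energy (harmonic, 1 atm), above the reactant at its lowest located minimum. The low modes are the next thing to test. Their treatment gives the step a barrier of 10.7 kcal/mol at ωB97M-V/def2-TZVP//B3LYP-D3(BJ)/def2-SVP in the gas phase, in free energy (low modes after Grimme, 1 atm), above the reactant at its lowest located minimum.

What remains on this line is the standard state. For the harmonic form, the calculation finds a barrier of 11.0 kcal/mol at ωB97M-V/def2-TZVP//B3LYP-D3(BJ)/def2-SVP in the gas phase, in free energy (harmonic, 1 M), above the reactant at its lowest located minimum. With the low modes treated as before, the step shows a barrier of 10.7 kcal/mol at ωB97M-V/def2-TZVP//B3LYP-D3(BJ)/def2-SVP in the gas phase, in free energy (low modes after Grimme, 1 M), above the reactant at its lowest located minimum.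

That leaves the zero. Every barrier so far has been counted from one place, the one named at the outset. Does another starting point exist? One does: the minimum at the reactant end of the path is a zero of its own. Here the step shows a barrier of 9.4 kcal/mol at ωB97M-V/def2-TZVP//B3LYP-D3(BJ)/def2-SVP in the gas phase, in electronic energy, above the minimum at the reactant end of the path.

Where does the step lead? The step has a -43.9 kcal/mol reaction energy at B3LYP-D3(BJ)/def2-SVP in the gas phase, in electronic energy, between the minima at the two ends of the path. The calculation finds a -51.0 kcal/mol reaction energy at ωB97M-V/def2-TZVP//B3LYP-D3(BJ)/def2-SVP in the gas phase, in electronic energy, between the minima at the two ends of the path.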